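Let me start from what is drawn. The 3-fluorophenyl member is `Fc1cccc([N:4]=[N+:5]=[N-:1])c1.C/[CH:3]=[CH:2]\CC#N>>C[C@@H:3]1[N:1]=[N:5][N:4](c2cccc(F)c2)[C@@H:2]1CC#N`. The trimethylsilyl member is `C[Si](C)(C)[N:4]=[N+:5]=[N-:1].C/[CH:3]=[CH:2]\CC#N>>C[Si](C)(C)[N:4]1[N:5]=[N:1][C@@H:3](C)[C@H:2]1CC#N`. I read the azide first. N4 carries the group, N5 is the central nitrogen, and N1 is the bare terminal nitrogen. Then the alkene, the same in both members. C3 carries a methyl group and C2 carries a cyanomethyl group. Two bonds form: N4-C2 and N1-C3. C2-C3 drops to a single bond, and N4-N5 drops to a single bond. A ring of five atoms closes.

One thing differs, the group on N4: an aryl ring with fluorine in one member, a silicon with three methyl groups in the other. That places the change directly on an atom that gains a bond. N1, at the other end of the azide, also gains a bond, two bonds away from N4. I have three questions. What does the change do to the barrier? What happens to N4-C2 at the transition state? What happens to N1-C3, at the other end?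

Energies now: unless something else is named, barriers are counted from the separated molecules and given in electronic energy, in the gas phase, at ωB97M-V/def2-TZVP//B3LYP-D3(BJ)/def2-SVP. In the calculation, going from the trimethylsilyl member to the 3-fluorophenyl member lowers the barrier in electronic energy above the separated molecules at ωB97M-V/def2-TZVP//B3LYP-D3(BJ)/def2-SVP in the gas phase by 2.5 kcal/mol, from 21.6 kcal/mol to 19.1 kcal/mol. I commit to those two values and move to the transition states.

I fix my terms here: by bond order is meant the Wiberg bond order in the IAO basis, by charge the IAO charge, at B3LYP-D3(BJ)/def2-SVP. The group stands on N4. The bond to ask about now is N4-C2. How long is it in each member? N4-C2 at the transition state of the trimethylsilyl member, 2.12 Å, is shorter than that bond at the transition state of the 3-fluorophenyl member, 2.18 Å. How do the two new bonds stand against each other inside each member? N4-C2 at the transition state of the trimethylsilyl member, 2.12 Å, is longer than N1-C3, 2.05 Å, and N1-C3 at the transition state of the 3-fluorophenyl member, 2.08 Å, is shorter than N4-C2, 2.18 Å. Then N1-C3, and the two carbons of the alkene. The two members are about the same in the N1-C3 distance, the charge on C2 and the charge on C3, all at the transition state.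

I turn to the nitrogen that carries the group. The charge on N4 at the transition state of the 3-fluorophenyl member, -0.19 e, is more positive than that at the transition state of the trimethylsilyl member, -0.44 e. Then the terminal nitrogen, the other atom of the azide taking a new bond. The charge on N1 at the transition state of the 3-fluorophenyl member, -0.15 e, is more positive than that at the transition state of the trimethylsilyl member, -0.20 e.

Where on the path does each transition state stand? The transition state of the trimethylsilyl member is central, and the transition state of the 3-fluorophenyl member is early. Where does each step end? The reaction energy in electronic energy between the separate, relaxed molecules of the two sides at ωB97M-V/def2-TZVP//B3LYP-D3(BJ)/def2-SVP in the gas phase for the 3-fluorophenyl member, -32.2 kcal/mol, is lower than that for the trimethylsilyl member, -26.2 kcal/mol.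

One question is left for me. In this pair, how does the barrier go with the N4-C2 distance at the transition state?

In this pair the lower barrier in electronic energy above the separated molecules at ωB97M-V/def2-TZVP//B3LYP-D3(BJ)/def2-SVP in the gas phase goes with the longer N4-C2 distance at the transition state.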